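Two bonds have to be made in `COC[N:1]=[N+:8]=[N-:9].Brc1ccc([C:6]#[CH:3])cc1>>COC[n:1]1[n:8][n:9][c:6](-c2ccc(Br)cc2)[cH:3]1`: N1-C3 and N9-C6. What has to be broken? N1-N8, N8-N9 and C3-C6 stand on both sides of the arrow, so no atom parts from a neighbour, and the drawing shows no bond that breaks outright. The three nitrogens and the two carbons of the triple bond end up in a ring of five atoms in the product, with the methoxymethyl group on N1 and the bromophenyl ring on C6. As drawn, from left to right, this step is a 1,3-dipolar cycloaddition of an azide to an alkyne.

At the saddle point the reacting atoms form a ring of five atoms. That saddle point and the minima on both sides were optimised at B3LYP-D3(BJ)/def2-SVP, and every other level here is a single point on those geometries. What is a barrier on this saddle point worth before its level is named? How much of the number depends on the level at which the energy is taken? Which sign does each shift carry, and what is its size? Does the reaction energy differ from level to level as well? To fix the ground, here the level is B3LYP-D3(BJ)/def2-SVP in the gas phase, energies are told in electronic energy and a barrier is measured from the separated molecules, save where something else is named.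

The shifts have to be known before anything else. Set against B3LYP-D3(BJ)/def2-SVP, B3LYP/6-31G(d)//B3LYP-D3(BJ)/def2-SVP raises the barrier, counted from the separated molecules, by 5.3 kcal/mol; both barriers are in electronic energy in the gas phase. What does a change of basis set alone bring, with the functional of the geometry's level kept? Set against B3LYP-D3(BJ)/def2-SVP, B3LYP-D3(BJ)/6-31G(d)//B3LYP-D3(BJ)/def2-SVP moves the barrier, counted from the separated molecules, by 1.0 kcal/mol: the two values count as about the same; both barriers are in electronic energy in the gas phase. Staying with that functional, what does the next basis set bring? Set against B3LYP-D3(BJ)/def2-SVP, B3LYP-D3(BJ)/def2-TZVP//B3LYP-D3(BJ)/def2-SVP raises the barrier, counted from the separated molecules, by 4.0 kcal/mol; both barriers are in electronic energy in the gas phase. Two other functionals remain, and what does the first of them bring? Set against B3LYP-D3(BJ)/def2-SVP, M06-2X/6-31G(d)//B3LYP-D3(BJ)/def2-SVP raises the barrier, counted from the separated molecules, by 3.4 kcal/mol; both barriers are in electronic energy in the gas phase. And the last of them, on the basis set of the geometry's level? Set against B3LYP-D3(BJ)/def2-SVP, ωB97X-D/def2-SVP//B3LYP-D3(BJ)/def2-SVP raises the barrier, counted from the separated molecules, by 3.6 kcal/mol; both barriers are in electronic energy in the gas phase.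

Shifts alone leave one thing open: what are the barriers themselves, in the same order of levels? Level after level on the same structures (the saddle point and the minima on both sides, from B3LYP-D3(BJ)/def2-SVP), the barrier in electronic energy above the separated molecules in the gas phase reads 14.3 kcal/mol at B3LYP-D3(BJ)/def2-SVP, 19.6 kcal/mol at B3LYP/6-31G(d), 13.3 kcal/mol at B3LYP-D3(BJ)/6-31G(d), 18.3 kcal/mol at B3LYP-D3(BJ)/def2-TZVP, 17.7 kcal/mol at M06-2X/6-31G(d) and 17.9 kcal/mol at ωB97X-D/def2-SVP.

Now the reaction energies, which still have to be asked for. The starting value in the calculation is a reaction energy that comes to -75.5 kcal/mol between the separate, relaxed molecules of the two sides, in electronic energy at B3LYP-D3(BJ)/def2-SVP in the gas phase. Beside it stands a reaction energy that comes to -70.4 kcal/mol between the separate, relaxed molecules of the two sides, in electronic energy at B3LYP/6-31G(d)//B3LYP-D3(BJ)/def2-SVP in the gas phase. Then comes a reaction energy that comes to -76.4 kcal/mol between the separate, relaxed molecules of the two sides, in electronic energy at B3LYP-D3(BJ)/6-31G(d)//B3LYP-D3(BJ)/def2-SVP in the gas phase. The series goes on with a reaction energy that comes to -67.0 kcal/mol between the separate, relaxed molecules of the two sides, in electronic energy at B3LYP-D3(BJ)/def2-TZVP//B3LYP-D3(BJ)/def2-SVP in the gas phase. Next stands a reaction energy that comes to -80.4 kcal/mol between the separate, relaxed molecules of the two sides, in electronic energy at M06-2X/6-31G(d)//B3LYP-D3(BJ)/def2-SVP in the gas phase. The series closes with a reaction energy that comes to -82.6 kcal/mol between the separate, relaxed molecules of the two sides, in electronic energy at ωB97X-D/def2-SVP//B3LYP-D3(BJ)/def2-SVP in the gas phase.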